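At what point of its path does the saddle point of `C[C@H](C(F)F)[c:4]1[n:5][s:2][c:1](=O)[o:6]1>>C[C@H](C(F)F)[C:4]#[N+:5][S-:2].O=[C:1]=[O:6]` lie, and where does that place the step among its like?

C4-O6 and S2-C1 are the two bonds that have to break, and nothing has to form between atoms that start out unbonded. C4-N5 and C1-O6 stay in place and change their order.

The step drawn here, read from left to right, is a loss of carbon dioxide from a 1,3,4-oxathiazol-2-one to a nitrile sulfide.

The reactant, `C[C@@H]([c:4]1[n:5][s:2][c:1](=O)[o:6]1)C(F)F`, is a single neutral molecule built on a five-membered ring, and that ring holds one sulfur, one nitrogen, one oxygen and two carbons. Going round it by the labels, C1 is bonded to S2 and to O6, S2 is bonded to N5, N5 is bonded to C4, and C4 is bonded to O6. C1 also carries a carbonyl oxygen outside the ring; that oxygen has no label.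

Cutting C4-O6 and S2-C1 opens the ring at two places and divides it into two pieces of chain. One contains C1, O6 and the carbonyl oxygen, and it leaves as carbon dioxide, `O=[C:1]=[O:6]`. In that molecule C1-O6 rises to a double bond, so C1 ends up with a double bond to each of its two oxygens. The other contains C4, N5 and S2 in an open chain, and it is the nitrile sulfide `C[C@@H]([C:4]#[N+:5][S-:2])C(F)F`. There C4-N5 is drawn as a triple bond and N5 remains bonded to S2. The drawing puts a formal positive charge on N5 and a formal negative charge on S2, a pair of charges that the reactant as drawn does not have.

As for what the reacting atoms bear, S2, N5 and O6 carry no substituent at all, and C1 carries just the carbonyl oxygen. C4 carries the one substituent of the molecule, a tertiary carbon bearing a hydrogen, a methyl group and a difluoromethyl group. That carbon is a stereocentre, and the two fluorines sit on the carbon next to it. The whole side chain passes into the nitrile sulfide as drawn, with its stereocentre in the same configuration on both sides of the arrow.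

A bond's progress is the share made of its change in Wiberg bond order from end to end of the path; the energies, electronic, in the gas phase, at B3LYP-D3(BJ)/def2-SVP, count from the minimum at the reactant end of the path. 33.0 kcal/mol up to the saddle point, +9.8 kcal/mol from end to end of the path. At the saddle point C4-O6 measures 2.06 Å (bond order 0.25) and S2-C1 measures 2.19 Å (bond order 0.53). There the two breaking bonds have come 62% of their way on the mean; in its class, 44 steps computed alike, the median is 62% and eight of ten lie between 61% and 63%: this step lies at that median. Of these steps the half with a reaction energy of +8.6 kcal/mol or under has its saddle points at a median of 62%, the other half at 62%: in this class the two halves do not part clearly; this step is of the more uphill half. Its class beside two others computed alike, in the order of their median reaction energies; each gives that median and the median of how far the bonds have come at the saddle points: a 1,3-dipolar cycloaddition of a nitrile sulfide to an alkyne, 205 steps: -75.4 kcal/mol, 18%; a retro-Diels-Alder loss of an alkene from a bicyclooctadiene to an arene, 43 steps: -10.3 kcal/mol, 50%; this step's class, 44 steps: +8.6 kcal/mol, 62%. In 100 of every 100 steps of this step's class the bond that stands in C4-O6's place is further along at the saddle point than the one in S2-C1's, in 0 the other way round; in 0 the two are level or no call can be made; in this step C4-O6 is the further along. B3LYP-D3(BJ)/def2-SVP puts this step's barrier too low: on the same geometries ωB97M-V/def2-TZVP gives 40.0 kcal/mol. ωB97M-V/def2-TZVP also gives this step a reaction energy of +18.3 kcal/mol, though it may overshoot there. At ωB97M-V/def2-TZVP the median reaction energy for this step's class would be about +18 kcal/mol in place of +8.6 kcal/mol. At ωB97M-V/def2-TZVP the median reaction energy for the 1,3-dipolar cycloaddition of a nitrile sulfide to an alkyne would be about -83 kcal/mol in place of -75.4 kcal/mol.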